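Which bonds have to go in `C[C:4]1=[C:7](c2ccc(C#N)cc2)[N:6](C)[C:3](=[O:1])[C:5]1=O>>C[C:4](/[C:7](c1ccc(C#N)cc1)=[N:6]/C)=[C:5]=O.[C-:3]#[O+:1]`, and what does the calculation make of this step?

N6-C3 and C3-C5 are the two bonds that break, and the drawing shows no new bond between atoms that were apart. The step drawn here, read from left to right, is a loss of carbon monoxide from a pyrrole-2,3-dione to an imidoylketene.

Take the left side. The reactant, `C[C:4]1=[C:7](c2ccc(C#N)cc2)[N:6](C)[C:3](=[O:1])[C:5]1=O`, is built on a five-membered ring of one nitrogen and four carbons. Start at the nitrogen: N6 carries a methyl group and is joined to C3 and to C7. C3 carries O1 as a carbonyl oxygen and is joined to C5, which carries a carbonyl oxygen of its own. C5 is joined to C4. C4 carries a methyl group of its own and stands in a double bond to C7, the ring atom that bears a para-cyanophenyl group.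

On the right stand two molecules. One is carbon monoxide, `[C-:3]#[O+:1]`, made of C3 and O1 alone, with a formal minus charge on C3 and a formal plus charge on O1. C3-O1, a double bond in the ring, is a triple bond in this molecule. The other is the imidoylketene `C/[N:6]=[C:7](/[C:4](C)=[C:5]=O)c1ccc(C#N)cc1`, an open chain with no five-membered ring left. In it, C5-C4 rises to a double bond, which gives C5 two double bonds, one to C4 and one to its oxygen. C4-C7 drops to a single bond. N6-C7 rises to a double bond, and N6 ends with two neighbours, C7 and its methyl carbon.

Electronic energies in the gas phase are used throughout; one set of geometries, optimised at B3LYP-D3(BJ)/def2-SVP, serves both levels; each reaction energy is taken between the separate, relaxed molecules of the two sides. The reaction energy of this step is 38.2 kcal/mol at B3LYP/def2-SVP, 42.1 kcal/mol at B3LYP-D3(BJ)/def2-SVP; that is a shift of +3.9 kcal/mol. Over 226 counted steps of this class, shifts run from +3.4 kcal/mol to +4.2 kcal/mol in eight cases of ten, with a median of +3.9 kcal/mol; this step, one of those counted, lies inside that span. As to a further step of the class, the estimate of the reaction energy at B3LYP-D3(BJ)/def2-SVP is the value at B3LYP/def2-SVP plus 3.9 kcal/mol; the margin is 0.5 kcal/mol (how far the span above reaches from its median); that margin is on the change of level alone. Worked on this step, 38.2 kcal/mol plus 3.9 kcal/mol makes 42.1 kcal/mol: the value at B3LYP-D3(BJ)/def2-SVP, to the tenth. This step's reaction energy is better taken from ωB97M-V/def2-TZVP, which on the same geometries gives +31.4 kcal/mol.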